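The reactant side is a single molecule, a five-membered ring that holds one ring oxygen, one ring nitrogen bearing a hydrogen, a carbonyl carbon between the two, and two further carbons, one of which carries an amino group.

`O=[c:8]1[o:7][cH:9][c:6]([NH2:5])[nH:3]1>>[CH:9](=[C:6]=[NH:3])[NH2:5].O=[C:8]=[O:7]`

On the product side stand carbon dioxide and an open chain with the amino group on the other carbon. N5-C9 forms, while N5-C6, C8-N3 and C9-O7 break. For the far side of the step, at the product end of the path the product molecules lie side by side in one complex.

In e, and in the order reactant end of the path, transition state, product end, the labelled atoms bear these IAO charges, at B3LYP-D3(BJ)/def2-SVP: N5 -0.50, -0.49, -0.49; C6 0.16, 0.25, 0.13; N3 -0.33, -0.52, -0.39; C8 0.56, 0.70, 0.68; O7 -0.30, -0.34, -0.35; C9 -0.09, -0.21, -0.15.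

N3 is the ring nitrogen with the hydrogen, placed between the carbonyl carbon and the carbon that carries the amino group, and at the transition state N3 is more negative than at the reactant end of the path, by 0.19 e, and than at the product end, by 0.13 e. C8 is the carbonyl carbon, bonded to the ring oxygen, to the ring nitrogen and to the oxygen outside the ring, and among the labelled atoms C8 has become more positive by 0.14 e on the way to the transition state, more than any other.

Bond by bond, the Wiberg order (IAO basis, at B3LYP-D3(BJ)/def2-SVP) at the reactant end of the path, the transition state, the product end: N5-C9 0.09, 0.25, 1.08; N5-C6 1.12, 0.99, 0.10; C8-N3 1.11, 0.06, 0.02; C9-O7 1.01, 0.16, 0.00; C6-N3 1.09, 1.76, 2.05; O7-C8 1.02, 1.82, 1.93.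

C8-N3 ties the carbonyl carbon to the ring nitrogen, and N5-C6 holds the amino group on its ring carbon; of the bonds that form or break, C8-N3, which breaks, has come furthest at the transition state, 96% of its change in bond order, and N5-C6, which breaks, least, 13%.

A synchronicity of 1 would mean that the bonds that form or break (N5-C9, N5-C6, C8-N3 and C9-O7) have all gone through the same share of their change in bond order at the transition state; it is 0.52, and the bonds that only change their order are not counted in it.

The Wiberg orders of an atom's own changing bonds, summed at the reactant end of the path, then at the transition state, then at the product end: N3 (C8-N3 and C6-N3): 2.20, 1.82, 2.07, with its lowest value at the transition state; C8 (C8-N3 and O7-C8): 2.13, 1.88, 1.95, with a value at the transition state that is neither its lowest nor its highest by as much as 0.10.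

Of every 100 labelled atoms, in the steps computed for this set as this one was, that have two or more changing bonds and are more negative at the transition state than at either end of the path, the sum of these bonds' orders is lowest at the transition state, by 0.10 or more against both ends, in 95, neither lowest nor highest by that much in 5, and highest in 0; N3 is one of the 95 with the lowest sum at the transition state.

For the ring opening with release of carbon dioxide and the move of the amino group from C6 to C9, the calculation gives a barrier in electronic energy above the minimum at the reactant end of the path at ωB97M-V/def2-TZVP//B3LYP-D3(BJ)/def2-SVP in the gas phase that comes to 75.4 kcal/mol.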